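Problem as set: take `C[C@H]1C[CH2:4]/[C:8]1=[N:9]\[OH:1]>>C[C@@H](C[CH3:4])[C:8]#[N+:9][O-:1]`, the ring opening of an oxime to an open-chain nitrile oxide. How high is the barrier above the reactant, and how do C4-C8 and C4-H1 compare in how far along they are at the transition state? The data set of Grambow, Pattanaik and Green gives the saddle point and the energies at B97-D3/def2-mSVP: electronic energies in the gas phase, each side as the set optimised it. Ours, at B3LYP-D3(BJ)/def2-SVP on the set's geometries, are the bond orders (Wiberg, IAO basis), the IAO charges and any energy named at that level. The set checked that the motion of the imaginary mode fits the bonds that change, and it reports no path followed down from the saddle point.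

Solution. Read the structures before anything else. The reactant is a four-membered carbon ring whose carbon C8 carries an exocyclic double bond to N9, and N9 bears the hydroxyl group O1-H1. In the product the ring is gone. C4 is a methyl carbon holding the former H1, and C8 is drawn with a triple bond to N9, which carries the oxide oxygen O1. So C4-C8 breaks, O1-H1 breaks, and C4-H1 forms. The reacting atoms H1, O1, N9, C8 and C4 make a ring of five atoms at the transition state.

What would one guess from the drawings alone? The forecaster reasoned that a five-atom array is more cramped than the usual six-atom one and should therefore cost more. It expected the opening of the small ring to take something off that cost. The forecaster thought that the carbon-carbon bond should be largely broken at the saddle point, because C4 would otherwise not be placed to accept the hydrogen. It pictured the oxygen-hydrogen bond as only partly broken there, with H1 expected to sit between O1 and C4.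

Now the computed geometry. The saddle point shows C4-H1 at 1.36 Å and C4-C8 at 1.98 Å and O1-H1 at 1.37 Å at the transition state. For reference, the ring bond has a C4-C8 distance of 1.52 Å in the reactant, and the hydroxyl group has an O1-H1 distance of 0.98 Å. On the ring bond, the blind forecast of 2.15 Å for C4-C8 at the transition state is 0.17 Å longer than the calculated value. The forecast of 1.25 Å for O1-H1 is 0.12 Å shorter than the calculated value and counts as a hit.

How far has each bond come? In bond-order terms, C4-C8 has made 57% of its change in bond order, and C4-H1 has made 52% of its change in bond order. For the third bond, O1-H1 has made 55% of its change in bond order. The comparison asked for: C4-H1, C4-C8 and O1-H1 are about equally far along at the transition state.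

Energies next. The calculation finds a 52.9 kcal/mol barrier above the reactant. As to the height, the blind forecast of 45.0 kcal/mol for the barrier lies 7.9 kcal/mol under the calculated value. Across the whole step there is a reaction energy that comes to -8.5 kcal/mol. The way back has a 61.4 kcal/mol reverse barrier above the product.

Answer: a barrier of 52.9 kcal/mol above the reactant at B97-D3/def2-mSVP; C4-C8 and C4-H1 equally far along at the transition state.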